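Here is the step, an aryl iodide meeting a copper complex: `Cc1ccc(-c2nc(SCC#N)c3c[c:4]([I:2])ccc3n2)cc1.[Cu:3]<-1([N:6]2CCCC2=[O:1])<-[NH:5](C)CC[NH]1C>>[Cu:3]<-1([N:6]2CCCC2=[O:1])([I:2])(<-[NH:5](CC[NH]1C)C)[c:4]1cc2c(nc(nc2cc1)-c1ccc(C)cc1)SCC#N`. The change drawn is an oxidative addition of an aryl halide to a neutral copper complex. Begin at the methyl group on the benzene ring of the aryl iodide. That ring is bonded to a fused pair of six-membered rings, and the ring of the pair that holds the nitrogens also bears a sulfur with a cyanomethyl arm. Walk on into the other ring of the pair and you reach C4, bonded to I2. Now cross to the partner. There, Cu3 is bonded to N6 of a five-membered ring whose carbonyl oxygen is O1, and to an amine nitrogen carrying a methyl group and H5. What sits on the metal? The ligands on Cu3 at the start include dimethylethylenediamine and a deprotonated pyrrolidinone. The two molecules form one complex at the start, and the aryl halide is not yet bound to Cu3 at the start, and its approach is part of the climb. The neural network potential OrbMol v2 gave the energies and geometries. All three points were computed with paired spins, as a singlet. As drawn, Cu3-C4 and Cu3-I2 form while C4-I2 breaks.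

The forecaster was given the structures, the type of step, the method and a remark on the start, but no number. The forecaster took Cu3 for an electron-rich centre, held by the neutral diamine and by the anionic amidate through N6, and reasoned that this strong donor would help the metal attack the C4-I2 bond. It also judged that the contracted, filled d shell of the metal resisted giving up electrons, which kept the barrier substantial. It thought the fused ring with its nitrogens withdrew electrons from the aryl ring and, along with the weak C4-I2 bond, eased the step. It judged that a start held together by dispersion, and perhaps by H5, sat low in energy and partly offset those gains. It pictured the end as a crowded copper species whose new bonds to the aryl carbon and the iodide failed to repay the lost C4-I2 bond entirely, leaving the step uphill. For the saddle point it imagined a late arrangement of Cu3, C4 and I2, with the metal already near bonding distance to C4 and the C4-I2 bond clearly stretched.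

OrbMol v2 aims to copy ωB97M-V/def2-TZVPD, and a small network taught at this level on like steps corrected its electronic energies. What does the climb cost? The measure is gas-phase electronic energy, from the starting form, if nothing else is said. The step takes a climb of 18.5 kcal/mol in electronic energy to the saddle point. One conformer and arrangement of the partners was followed, and a lower one may exist. The guess of 25.0 kcal/mol for the barrier in electronic energy was 6.5 kcal/mol too high. The end lies 14.0 kcal/mol above the start in electronic energy. For end minus start in electronic energy the forecast came to 10.0 kcal/mol, 4.0 kcal/mol too low. Add to that 17.9 kcal/mol as the free energy of activation at 298 K and one atmosphere (Grimme's treatment of low modes). Thermal terms stem from the potential without the correction. In free energy at 298 K the end lies at 12.7 kcal/mol against the start. And the geometry? At the saddle point C4-I2 reads 2.47 Å; it is 2.09 Å before the step and 3.12 Å after the step. The guess for C4-I2 at the saddle, 2.42 Å, came out 0.05 Å too short. At the saddle point Cu3-C4 is 2.01 Å, after the step 1.91 Å. For Cu3-C4 at the transition state the guess stood at 1.98 Å, 0.03 Å too short. Cu3-I2 runs from 2.51 Å at the saddle to 2.53 Å after the step. Cu3-N6 is 2.00 Å at the saddle point and 1.91 Å after the step. The angle C4-Cu3-I2 moves from 65° in the transition structure to 88° after the step, and the angle N6-Cu3-C4 is 91° in the transition state and 82° after the step. What about H5 on the amine and O1 on the carbonyl? At the transition state the contact H5···O1 stands at 1.8 Å; it is 3.1 Å before the step and 2.0 Å after the step. The earlier and later steps of the cycle were not calculated. At the end of this step one nitrogen of the chelating ligand is held only loosely by copper.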